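`N[C:5]([C:7](O)=[O:8])=[C:3](O)O`

The bonds to be made and changed run between C3, C5, C7 and O8 in this reaction: `N[C:5]([C:7](O)=[O:8])=[C:3](O)O>>N[C:5]1=[C:7](O)[O:8][C:3]1(O)O`. The steps of one class all share one pattern of changing bonds between the same elements; in this step a carbon-oxygen bond forms, a carbon-carbon single bond becomes a double bond, a carbon-carbon double bond becomes a single bond and a carbon-oxygen double bond becomes a single bond; the members are steps that start from one molecule, taken from a public data set and computed anew. In the steps of one class the same bonds change and the same ones share an atom; the members have at most 9 non-hydrogen atoms. The starting molecule is a neutral three-carbon chain. Its middle carbon, C5, carries an amino group and is double-bonded to C3, and C3 carries two hydroxyl groups. The remaining carbon, C7, is the carbon of a carboxylic acid group attached to C5: it holds one hydroxyl group and the carbonyl oxygen O8. None of these three carbons bears a hydrogen. Along the chain, O8 and C3 stand three bonds apart, through C7 and C5. One molecule goes in, and the new bond links two of its own atoms. C3-O8 forms. C3-C5 drops to a single bond. C7-C5 rises to a double bond. C7-O8 drops to a single bond. The product has a new four-membered ring of C3, O8, C7 and C5, with a carbon-carbon double bond inside it. C3 is now a saturated ring carbon with its two hydroxyl groups, and O8 is a ring oxygen between two carbons. Gas phase, electronic energies, barriers from the minimum at the reactant end of the path; the geometries come from B3LYP-D3(BJ)/def2-SVP. At B3LYP-D3(BJ)/def2-SVP this step's barrier is 55.2 kcal/mol, at ωB97M-V/def2-TZVP 50.7 kcal/mol: a move by -4.5 kcal/mol. Of its class 123 steps are computed alike: for them that move has a median of -2.1 kcal/mol, and eight of ten lie between -4.3 kcal/mol and -0.6 kcal/mol: this step lies under the lower end of that span. The class's median move, -2.1 kcal/mol, is smaller than the allowance, so it is the allowance that counts; what carries over to a next step computed alike is the barrier at B3LYP-D3(BJ)/def2-SVP plus the class's median, with an allowance of 2.2 kcal/mol, as an estimate of the barrier at ωB97M-V/def2-TZVP: it held in eight of ten or more of these steps. If nothing is added, this step's barrier at B3LYP-D3(BJ)/def2-SVP is 4.5 kcal/mol off the one at ωB97M-V/def2-TZVP; once the median is added the distance is 2.4 kcal/mol (the sum: 53.1 kcal/mol): outside the allowance. This step is one of the 123 steps counted.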